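Question: how far do the barrier and the reaction energy of the step `C[C@@H:1](c1ccoc1)[OH:8].COC[N:5]=[CH2:4]>>C[C:1](c1ccoc1)=[O:8].COC[NH:5][CH3:4]` differ from one level of theory to another?

Two bonds form, H1-C4 and H8-N5, and two break, H1-C1 and O8-H8. H1 passes from C1 to C4, and H8 passes from O8 to N5. In the drawn product `C[C:1](=[O:8])c1ccoc1`, C1-O8 rises to a double bond. In the drawn product `[CH3:4][NH:5]COC`, C4-N5 drops to a single bond. C1 also carries a methyl group and a five-membered ring with one oxygen, N5 carries a methoxymethyl group, and these groups stand alike on both sides of the drawing. As drawn, from left to right, this step is an uncatalysed transfer of two hydrogens from an alcohol to an imine.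

Two questions are open. How high is the barrier to this transfer, and what reaction energy lies between the two sides? A third question comes with them: how far do these numbers differ from level to level? The saddle point and the minima on both sides were optimised at B3LYP-D3(BJ)/def2-SVP, and every other level here is a single point on those geometries.

Here the level is B3LYP-D3(BJ)/def2-SVP in the gas phase, energies are told in electronic energy and a barrier is measured from the separated molecules, save where something else is named. The step meets a barrier that comes to 15.9 kcal/mol above the separated molecules, in electronic energy at B3LYP-D3(BJ)/def2-SVP in the gas phase. Beside it stands a reaction energy of -18.1 kcal/mol between the separate, relaxed molecules of the two sides, in electronic energy at B3LYP-D3(BJ)/def2-SVP in the gas phase.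

Now the first single point on those geometries. The calculation arrives there at a barrier that comes to 23.5 kcal/mol above the separated molecules, in electronic energy at B3LYP/6-31G(d)//B3LYP-D3(BJ)/def2-SVP in the gas phase. For the whole step there is a reaction energy of -19.4 kcal/mol between the separate, relaxed molecules of the two sides, in electronic energy at B3LYP/6-31G(d)//B3LYP-D3(BJ)/def2-SVP in the gas phase. Set against B3LYP-D3(BJ)/def2-SVP, B3LYP/6-31G(d)//B3LYP-D3(BJ)/def2-SVP raises the barrier, counted from the separated molecules, by 7.6 kcal/mol; both barriers are in electronic energy in the gas phase.

What, then, of a level whose name differs from that of the geometry's own level in the basis set alone? The step now meets a barrier that comes to 21.0 kcal/mol above the separated molecules, in electronic energy at B3LYP-D3(BJ)/def2-TZVP//B3LYP-D3(BJ)/def2-SVP in the gas phase. The two sides are separated by a reaction energy of -17.0 kcal/mol between the separate, relaxed molecules of the two sides, in electronic energy at B3LYP-D3(BJ)/def2-TZVP//B3LYP-D3(BJ)/def2-SVP in the gas phase. Set against B3LYP-D3(BJ)/def2-SVP, B3LYP-D3(BJ)/def2-TZVP//B3LYP-D3(BJ)/def2-SVP raises the barrier, counted from the separated molecules, by 5.1 kcal/mol; both barriers are in electronic energy in the gas phase.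

Another functional name enters next, with the basis set of the first single point. On those geometries the step meets a barrier that comes to 23.5 kcal/mol above the separated molecules, in electronic energy at M06-2X/6-31G(d)//B3LYP-D3(BJ)/def2-SVP in the gas phase. Beside it stands a reaction energy of -17.2 kcal/mol between the separate, relaxed molecules of the two sides, in electronic energy at M06-2X/6-31G(d)//B3LYP-D3(BJ)/def2-SVP in the gas phase. Set against B3LYP-D3(BJ)/def2-SVP, M06-2X/6-31G(d)//B3LYP-D3(BJ)/def2-SVP raises the barrier, counted from the separated molecules, by 7.6 kcal/mol; both barriers are in electronic energy in the gas phase.

The same name with the other basis set comes next. The transfer there meets a barrier that comes to 26.6 kcal/mol above the separated molecules, in electronic energy at M06-2X/def2-TZVP//B3LYP-D3(BJ)/def2-SVP in the gas phase. For the whole step there is a reaction energy of -14.5 kcal/mol between the separate, relaxed molecules of the two sides, in electronic energy at M06-2X/def2-TZVP//B3LYP-D3(BJ)/def2-SVP in the gas phase. Set against B3LYP-D3(BJ)/def2-SVP, M06-2X/def2-TZVP//B3LYP-D3(BJ)/def2-SVP raises the barrier, counted from the separated molecules, by 10.7 kcal/mol; both barriers are in electronic energy in the gas phase.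

The last single point keeps that basis set and changes the name. The calculation arrives there at a barrier that comes to 26.4 kcal/mol above the separated molecules, in electronic energy at ωB97M-V/def2-TZVP//B3LYP-D3(BJ)/def2-SVP in the gas phase. The two sides are separated by a reaction energy of -15.7 kcal/mol between the separate, relaxed molecules of the two sides, in electronic energy at ωB97M-V/def2-TZVP//B3LYP-D3(BJ)/def2-SVP in the gas phase. Set against B3LYP-D3(BJ)/def2-SVP, ωB97M-V/def2-TZVP//B3LYP-D3(BJ)/def2-SVP raises the barrier, counted from the separated molecules, by 10.5 kcal/mol; both barriers are in electronic energy in the gas phase.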